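`C[C:10](=[O:1])[CH:7]=[C:3]=[O:8].CC[CH:5]=[O:4]>>CC[C@H:5]1[O:1][C:10](C)=[CH:7][C:3](=[O:8])[O:4]1`

`Cl[C:10]([CH:7]=[C:3]=[O:8])=[O:1].CC[CH:5]=[O:4]>>CC[C@H:5]1[O:1][C:10](Cl)=[CH:7][C:3](=[O:8])[O:4]1`

The two reactions shown share their class: either one, taken from left to right as drawn, is a [4+2] cycloaddition of an alpha-oxoketene with a carbonyl compound to a 1,3-dioxin-4-one.

The single change between the two structures is the group on C10: a methyl group in the methyl member, a chlorine atom in the chloro member. On the left-hand side of each reaction stand two separate molecules. One is the ketene, in which C3 carries O8 and is doubly bonded to C7, and C7 is joined to the carbonyl carbon C10 with its oxygen O1. The other is propanal, with C5 doubly bonded to O4 and an ethyl group on C5. The right-hand side of each reaction is one molecule, a six-membered ring with two oxygen atoms in it. The ring runs C5, O1, C10, C7, C3, O4 and back to C5. Two bonds form in both reactions: O1-C5 and C3-O4. As drawn, no two atoms bonded on the left-hand side lose their connection. O1-C10 drops to a single bond, C7-C3 drops to a single bond, C5-O4 drops to a single bond, and C10-C7 rises to a double bond. The varied group sits directly on C10, an atom whose bonds change, on both sides of each reaction. On the right-hand side C10 is a ring atom next to O1, which carries the new bond to C5.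

Both reaction energies are defined alike: the difference between the separate, relaxed molecules of the two sides, with the left-hand side subtracted; only the kind of energy changes; level and medium stay B3LYP-D3(BJ)/def2-SVP and the gas phase; reaction energies are ranked with their signs, the more negative being the lower, and not ranked at 1.0 kcal/mol or less apart; neither kind of energy has structures of its own: structures and harmonic frequencies are those of B3LYP-D3(BJ)/def2-SVP; the conditions behind a free energy are an ideal gas at 1 atm for each molecule, and 298.15 K; where two molecules become one, the free motion of two is traded for vibration in one, and the entropy so lost puts the reaction energy in free energy above the electronic one. In electronic energy the methyl member shows a reaction energy of -33.9 kcal/mol, the chloro member one of -22.2 kcal/mol, so that the methyl member lies 11.7 kcal/mol lower. In free energy the reaction energy of the methyl member is -14.0 kcal/mol and that of the chloro member -2.8 kcal/mol; the difference comes to 11.2 kcal/mol, and the lower value belongs to the methyl member. The chloro member's reaction energy less the methyl member's equals the energy of an exchange on paper, in which the chloro member's reaction runs forwards and the methyl member's backwards. From electronic energy to free energy, +19.9 kcal/mol is the shift of the methyl member's reaction energy and +19.4 kcal/mol that of the chloro member's; the difference was +11.7 kcal/mol and becomes +11.2 kcal/mol: a change of 0.5 kcal/mol. For this class the count runs over 824 pairs, which draw on 468 reactions: a reaction energy shifts by 19.7 kcal/mol in the median, a difference by 0.4 kcal/mol (sizes only); eight in ten differences change by 0.8 kcal/mol at most; a lower member is named in electronic energy in 551 pairs; in free energy that member stays lower in 498, gives way in 3, and the call is too close in 50; this pair is part of that count. If a further pair from the class is to be judged, take the difference in free energy to be its value in electronic energy: within 0.8 kcal/mol of that value eight times out of ten; of the 551 ranked pairs the ranking survives in 498; one reaction energy alone shifts by 19.7 kcal/mol in the median, at least double the 0.4 kcal/mol of a difference; the 0.8 kcal/mol reflects how the differences scatter, not how accurate the harmonic treatment is. Held against that rule, this pair's difference changes by 0.5 kcal/mol, within the rule's 0.8 kcal/mol; the methyl member stays the lower member, in electronic energy and in free energy.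

How often such an estimate holds was counted on some computed cases of the class; for further cases it may hold less often.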